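`CC(C)(C)O/[C:2](=[CH:5]/[C:9](C)=[O:8])[CH3:4]`

The bond to be made is H4-O8 and the bond to be broken is H4-C4, in the reaction `CC(C)(C)O/[C:2](=[CH:5]/[C:9](C)=[O:8])[CH3:4]>>CC(C)(C)O[C:2](/[CH:5]=[C:9](/C)[OH:8])=[CH2:4]`. As drawn, from left to right, this step is a [1,5] sigmatropic shift of hydrogen from a methyl group, cis to the carbonyl group, to the oxygen of an enone or enal, giving a dienol. The reactant is an enone whose carbonyl carbon C9 carries O8 and a methyl group and is joined to C5, a carbon bearing one hydrogen. C5 is linked by a double bond to C2. C2 carries a tert-butoxy group through its ether oxygen, and it also carries the methyl carbon C4, which holds H4 among its three hydrogens. The atoms C4, C2, C5, C9 and O8 form an open chain, with H4 on one end and O8 as the other end. Between these atoms the drawn bonds change in turn along the chain: C4-C2 rises to a double bond, C2-C5 drops to a single bond, C5-C9 rises to a double bond, and C9-O8 drops to a single bond. In the dienol, C4 is a methylene end and O8 is the oxygen of a hydroxyl group on C9. Both barriers are electronic energies in the gas phase, counted from the reactant at its lowest located minimum, on geometries from B3LYP-D3(BJ)/def2-SVP. This step's barrier is 26.5 kcal/mol at B3LYP-D3(BJ)/def2-SVP and 28.8 kcal/mol at ωB97M-V/def2-TZVP: it moves by +2.3 kcal/mol. In its class, 225 steps computed alike, the same change comes to +2.9 kcal/mol in the median and to between +2.1 kcal/mol and +3.7 kcal/mol in eight of ten: this step lies inside that span. For a next step of this class computed alike, add the class's median to its barrier at B3LYP-D3(BJ)/def2-SVP and allow 0.8 kcal/mol either way for the barrier at ωB97M-V/def2-TZVP: for eight of ten or more of the counted steps the allowance was enough. Taken as it is, this step's barrier at B3LYP-D3(BJ)/def2-SVP misses the one at ωB97M-V/def2-TZVP by 2.3 kcal/mol; counting the median in, the sum is 29.4 kcal/mol, the distance 0.6 kcal/mol: within the allowance. This step is one of the 225 steps counted.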